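Looking at `C[N:5]([SiH3:6])[C:3](c1c(F)c(F)c(F)c(F)c1F)=[O:7]>>C/[N:5]=[C:3](\c1c(F)c(F)c(F)c(F)c1F)[O:7][SiH3:6]`, which bonds have to be made and broken, and what does each side of this step look like?

Si6-O7 forms and Si6-N5 breaks. As drawn, from left to right, this step is a 1,3-shift of a silyl group from nitrogen to oxygen.

Take the left side, `C[N:5]([SiH3:6])[C:3](=[O:7])c1c(F)c(F)c(F)c(F)c1F`, atom by atom. This molecule is an amide. C3 is the carbonyl carbon: it has O7 on it by a double bond, N5 on it by a single bond, and a benzene ring as its third neighbour. That ring carries five fluorine atoms, one on every ring carbon except the one joined to C3. N5 has three neighbours in this molecule: C3, a methyl group and Si6. It bears no hydrogen. Si6 carries three hydrogens, and N5 is its fourth neighbour. O7 has C3 as its one neighbour.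

Now the right side, `C/[N:5]=[C:3](/[O:7][SiH3:6])c1c(F)c(F)c(F)c(F)c1F`, which is a silyl imidate. O7 has two neighbours here, C3 and Si6, and N5 has two as well, C3 and the methyl group. N5-C3 rises to a double bond, and C3-O7 drops to a single bond. Neither side bears a formal charge.

Read as a chain, N5, C3 and O7 are three atoms in a row, and Si6 is bonded to one end of that chain on the left and to the other end on the right.

The comparison is of electronic energies in the gas phase; the geometries come from B3LYP-D3(BJ)/def2-SVP and stay the same at both levels; a reaction energy is the difference between the reactant and the product, each at its lowest located minimum. At M06-2X/def2-TZVP this step's reaction energy is 1.3 kcal/mol; at ωB97M-V/def2-TZVP it is 2.6 kcal/mol, a shift of +1.3 kcal/mol. In this class, with 198 steps counted, the shift has its median at +0.9 kcal/mol; +0.5 kcal/mol to +1.4 kcal/mol holds eight of ten; this step is among those counted and lies inside that span. On a further step of the class, the reaction energy at ωB97M-V/def2-TZVP is estimated as the one at M06-2X/def2-TZVP plus 0.9 kcal/mol, allowing 0.5 kcal/mol, that span's farthest reach from its median; it is the shift's spread that the margin measures: how near either level comes to the true value is another matter. Applied to this step, the rule turns 1.3 kcal/mol into 2.2 kcal/mol (plus 0.9 kcal/mol), where ωB97M-V/def2-TZVP gives 2.6 kcal/mol, 0.4 kcal/mol away, inside the margin.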